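`C[S@@:4](=[O:8])[CH2:6][CH2:7]C=O>>C[S:4][OH:8].O=C[CH:7]=[CH2:6]`

`C[S@:4](=[O:8])[CH2:6][CH2:7]C1CC1>>C[S:4][OH:8].C1CC1[CH:7]=[CH2:6]`

As drawn, from left to right, either reaction is a sulfoxide syn elimination.

The formyl member and the cyclopropyl member both start from a methyl sulfoxide: S4 carries a methyl group, the oxygen O8 and a carbon chain through C6. C6 is a methylene joined to C7, and C7 carries the hydrogen H7. The same atoms react in both: the H7-O8 bond forms, and the H7-C7 and C6-S4 bonds break. C7-C6 rises to a double bond, and S4-O8 drops to a single bond. The one change is the group on C7, which is itself a reacting atom. The formyl member has a formyl group there, its aldehyde carbon bonded directly to C7; the cyclopropyl member has a cyclopropyl group, bonded to C7 through a ring carbon. Both give the same sulfenic acid, with S4 bonded to the methyl group and O8, and O8 bonded to the former H7. The alkene from the formyl member is acrolein; the cyclopropyl member gives vinylcyclopropane.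

The energies at both levels rest on the geometries optimised at B3LYP-D3(BJ)/def2-SVP; the kind of energy and the medium stay the same throughout: electronic energy, in the gas phase; no lower barrier is named where the two lie within 1.0 kcal/mol; a barrier means, for both members, the height above the reactant at its lowest located minimum. At B3LYP-D3(BJ)/def2-SVP the calculation gives 13.7 kcal/mol for the formyl member and 24.8 kcal/mol for the cyclopropyl member, a gap of 11.1 kcal/mol with the formyl member as the lower. The formyl member's barrier stands at 19.6 kcal/mol and the cyclopropyl member's at 32.6 kcal/mol at B3LYP-D3(BJ)/def2-TZVP, a gap of 13.0 kcal/mol with the formyl member as the lower. The formyl member's barrier moves by +5.9 kcal/mol from B3LYP-D3(BJ)/def2-SVP to B3LYP-D3(BJ)/def2-TZVP, the cyclopropyl member's by +7.8 kcal/mol; taken as the cyclopropyl member's barrier less the formyl member's, the gap is +11.1 kcal/mol at B3LYP-D3(BJ)/def2-SVP and +13.0 kcal/mol at B3LYP-D3(BJ)/def2-TZVP, a move of 1.9 kcal/mol. Across 74 counted pairs of 69 reactions in this class, barriers move by 6.2 kcal/mol in the median, gaps by 0.7 kcal/mol, each taken without its sign; in eight of ten pairs the gap moves by 1.5 kcal/mol at most; of the 59 pairs whose gap is called at B3LYP-D3(BJ)/def2-SVP, the order is kept at B3LYP-D3(BJ)/def2-TZVP by 54, turned round by none and too close to call for 5; this pair is one of those counted. With a further pair of the class in view, the estimate of the gap at B3LYP-D3(BJ)/def2-TZVP is the gap at B3LYP-D3(BJ)/def2-SVP, to within 1.5 kcal/mol in eight cases of ten; a single barrier is another matter: its median move, 6.2 kcal/mol, is at least twice the gap's, 0.7 kcal/mol; these numbers are on the change of level alone, not on how true either level is. Worked on this pair: a move of 1.9 kcal/mol, beyond the 1.5 kcal/mol that eight of ten keep; and the order stands: the lower barrier is the formyl member's at B3LYP-D3(BJ)/def2-SVP and at B3LYP-D3(BJ)/def2-TZVP.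

How often such an estimate holds was counted on some computed cases of the class; for further cases it may hold less often.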